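`[CH:6]#[N+:8][CH2-:3].COCC[C:4]#[CH:9]`

You have two bonds to make, C6-C4 and C3-C9, and no drawn bond to break outright: `[CH:6]#[N+:8][CH2-:3].COCC[C:4]#[CH:9]>>COCC[C:4]1=[CH:9][CH2:3][N:8]=[CH:6]1`. As drawn, from left to right, this step is a 1,3-dipolar cycloaddition of a nitrile ylide to an alkyne. What are the two molecules? The ylide `[CH:6]#[N+:8][CH2-:3]` is a chain of three heavy atoms: C6 bears one hydrogen and is triply bonded to N8, which carries the formal positive charge, and N8 is singly bonded to C3, a methylene end with the formal negative charge. The alkyne `[CH:9]#[C:4]CCOC` has C9 as its terminal carbon, with one hydrogen, and C4 bears a methoxyethyl chain. What is new in the product `COCC[C:4]1=[CH:9][CH2:3][N:8]=[CH:6]1`? A five-membered ring of C4, C9, C3, N8 and C6, free of formal charges, with C4-C9 drawn double and a carbon-nitrogen double bond in the ring.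

Counted from the separated molecules: electronic energies, gas phase, geometries from B3LYP-D3(BJ)/def2-SVP throughout. Between B3LYP-D3(BJ)/def2-SVP and ωB97M-V/def2-TZVP this step's barrier moves by +2.6 kcal/mol: from 8.8 kcal/mol to 11.4 kcal/mol. Eight of ten of the 143 steps of its class computed alike show a move between +2.2 kcal/mol and +3.5 kcal/mol, with a median of +2.8 kcal/mol: this step lies inside that span. The barrier at ωB97M-V/def2-TZVP of a next step computed alike is estimated by its barrier at B3LYP-D3(BJ)/def2-SVP with the class's median added, give or take 0.7 kcal/mol: it held in eight of ten or more of these steps. This step's own barriers, 8.8 kcal/mol at B3LYP-D3(BJ)/def2-SVP and 11.4 kcal/mol at ωB97M-V/def2-TZVP, differ by 2.6 kcal/mol; once the median is added the distance is 0.2 kcal/mol (the sum: 11.6 kcal/mol): within the allowance. The 143 steps counted do not include this step.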